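Student: How high is the barrier when these two molecules join, and what does the transition state look like?

Tutor: Let us begin where a forecaster began who saw only the drawn structures. The forecaster thought of a cycloaddition in which both new bonds would be made in a single event. It reasoned that the five-membered ring would have to give up the special stability of its cyclic pi system, and it expected an oxygen bridge to appear in the product. The forecaster argued that the ester group should draw electron density out of the alkene, and it thought that this should make the pairing workable. It still expected the ring to be a reluctant partner.

On the two new bonds, the forecaster expected unequal lengths. It reasoned that the unsubstituted end of the alkene should carry the greater orbital weight, so that its bond to the ring should be the shorter one. It also thought that the bromine on the ring carbon would push that alkene end away, so the difference between the two lengths should stay limited. For the barrier, the forecaster reasoned that the lost ring stability, the cost at the brominated carbon and the entropy price of joining two molecules would all count. It pictured a saddle point in the middle of the path, where the new bonds would still be long while the ring carbons would already be bending out of their flat arrangement.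

Now to the structures themselves and to the calculation. To fix the names, partner A is `Br[c:3]1[cH:7][cH:9][cH:2]o1`, which bears C2, C3, C7 and C9, and partner B is `[CH2:4]=[CH:8]C(=O)OC`, which bears C4 and C8. The whole change is `Br[c:3]1o[cH:2][cH:9][cH:7]1.COC(=O)[CH:8]=[CH2:4]>>COC(=O)[C@@H:8]1[C@H:2]2O[C@:3](Br)([CH:7]=[CH:9]2)[CH2:4]1`. As drawn, C3 bears the bromine and is joined to the ring oxygen, and C8 bears the ester group. C3-C4 forms and C2-C8 forms. C7-C9 rises to a double bond. C3-C7 drops to a single bond, C9-C2 drops to a single bond, and C4-C8 drops to a single bond. At the saddle point the reacting atoms make a ring of six, in the endo arrangement, and the path has a single stage.

What are the lengths of the new bonds there? The optimised saddle point has C3-C4 at 1.98 Å at the transition state. For this bond, the forecast of 2.20 Å for C3-C4 came out 0.22 Å too long. The other contact appears as C2-C8 at 2.30 Å. The forecast of 2.40 Å for C2-C8 came out 0.10 Å too long, which counts as a hit. Set side by side, C3-C4 at the transition state, 1.98 Å, is shorter than C2-C8, 2.30 Å.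

How far have the bonds come? A word on definitions: charges are IAO charges and bond orders are Wiberg bond orders in the IAO basis, at B3LYP-D3(BJ)/def2-SVP. By that count, C3-C4 has covered 52% of the way to its product bond order at the transition state, and C2-C8 has covered 34% of the way to its product bond order. Across both, the two forming bonds have made 43% of their change in bond order on average, and the calculation assigns a synchronicity of 0.79 at the transition state. On the place of the saddle point along the path, the blind forecast that the transition state would be central holds: this is a central transition state.

What moves between the two molecules? In the orbital energies, the gap from the HOMO of partner B to the LUMO of partner A at B3LYP-D3(BJ)/def2-SVP, 7.5 eV, is larger than the gap from the HOMO of partner A to the LUMO of partner B at B3LYP-D3(BJ)/def2-SVP, 4.9 eV. At the saddle point partner A has given up 0.13 e of charge at the transition state.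

That leaves the energy. The convention comes ahead of any value: the level is PBE0-D3(BJ)/def2-TZVP//B3LYP-D3(BJ)/def2-SVP in the gas phase and the energies are given in free energy (harmonic, 1 atm), unless something else is named; a barrier is counted from the separated molecules. What does it cost to bend each molecule into shape? Here the electronic distortion energy of partner A at B3LYP-D3(BJ)/def2-SVP in the gas phase, 21.8 kcal/mol, is larger than that of partner B, 11.3 kcal/mol. The balance is this: the 21.8 kcal/mol of electronic energy to distort partner A, the 11.3 kcal/mol of electronic energy to distort partner B and the electronic interaction energy of -19.7 kcal/mol between them add up to the barrier of 13.4 kcal/mol in electronic energy above the separated molecules at B3LYP-D3(BJ)/def2-SVP in the gas phase. The product side comes with a reaction energy of -1.9 kcal/mol in free energy (harmonic, 1 atm) between the separate, relaxed molecules of the two sides at PBE0-D3(BJ)/def2-TZVP//B3LYP-D3(BJ)/def2-SVP in the gas phase. The climb itself comes out as a barrier of 27.1 kcal/mol in free energy (harmonic, 1 atm) above the separated molecules at PBE0-D3(BJ)/def2-TZVP//B3LYP-D3(BJ)/def2-SVP in the gas phase. Against that value, the blind forecast of 31.0 kcal/mol for the barrier in free energy (harmonic, 1 atm) above the separated molecules at PBE0-D3(BJ)/def2-TZVP//B3LYP-D3(BJ)/def2-SVP in the gas phase came out 3.9 kcal/mol too high.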